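What changes in `CCC[CH2:7][CH2:8][N+:2](C)(C)[CH2-:5]>>C[N:2](C)[CH3:5].CCC[CH:7]=[CH2:8]`, and how far apart do its barriers stand in two kinds of calculation?

H7-C5 forms, while H7-C7 and C8-N2 break. The step drawn here, read from left to right, is an alpha',beta elimination of a free ammonium ylide over five centres, the ylide carbon taking the beta hydrogen, giving an alkene and a tertiary amine. In the reactant, N2 bears the formal positive charge and holds four carbons: two methyl groups, C5 and C8. C5 is a methylene carbon with the formal negative charge, bonded only to N2 and its two hydrogens. C8 heads an unbranched pentyl chain; its neighbour C7 carries H7, one further hydrogen and a propyl group. In the products, C5 is a methyl carbon that has taken H7, and N2 is a neutral amine nitrogen with three methyl groups. C7-C8 rises to a double bond, giving a terminal alkene with the propyl group on C7, and both formal charges are gone.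

Electronic energies in the gas phase, barriers from the reactant at its lowest located minimum; both levels on geometries from B3LYP-D3(BJ)/def2-SVP. At B3LYP/def2-SVP this step's barrier is 6.5 kcal/mol, at B3LYP-D3(BJ)/def2-SVP 6.6 kcal/mol: a move by +0.1 kcal/mol. In its class the 35 steps computed alike have a median move of 0.0 kcal/mol; eight of ten moves range from -0.2 kcal/mol to +0.6 kcal/mol: this step lies inside that span. A small median move, 0.0 kcal/mol: the allowance is what to mind; the B3LYP-D3(BJ)/def2-SVP barrier of a next step computed alike is estimated from its B3LYP/def2-SVP barrier by adding the class's median, and 0.6 kcal/mol is the allowance: among the steps counted the allowance covered eight of ten or more. With no median added, this step's two barriers, 6.5 kcal/mol and 6.6 kcal/mol, are 0.1 kcal/mol apart; with the median added the sum reads 6.5 kcal/mol and misses by 0.1 kcal/mol: within the allowance. The 35 steps counted include this step. With the geometries unchanged, a better level, ωB97M-V/def2-TZVP, gives this step a barrier of 16.6 kcal/mol.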